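On seeing the two structures, the forecaster pictured the whole change happening inside one small ring of reacting atoms. Before retelling that, the cast needs names: partner A is `C=[C:2](C)[C:9](C)=O`, which bears C2 and C9, and partner B is `N[CH:7]=[O:1]`, which bears O1 and C7. The labelled reaction is `C=[C:2](C)[C:9](C)=O.N[CH:7]=[O:1]>>C=[C:2](C)[C@H:7](N)[O:1][C:9](C)=O`.

What the drawings demand is plain enough. C2 carries the acetyl group through C9, and in the product that acetyl group sits on O1. The bond C9-C2 breaks. A new bond C9-O1 forms, and a new bond C2-C7 forms as well. The bond C7-O1 drops to a single bond. The amino group stays on C7 throughout, and the methylene end of partner A is drawn unchanged on both sides of the arrow.

The forecaster reasoned that an acyl group moving from carbon to oxygen across a carbonyl group would be costly. It reasoned that the acetyl carbon would have to pass through an arrangement partly bonded to both its old and its new neighbour. The forecaster thought that the conjugation between the alkene and the ketone would be given up along the way. Some help was expected from the acetyl group's own carbonyl, which the forecaster thought could take in the lone pair of the incoming oxygen while letting go of the carbon. Further help was expected from the amino group, which was thought to support the carbon next to it. Even so, the forecaster concluded that the old bonds would have to stretch a good deal before the new ones could pay anything back, and that the climb should reflect this.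

On the look of the transition state, the forecaster argued from the balance of bonds traded. It reasoned that the bonds given up and the bonds made should come out roughly even in energy. From that the forecaster inferred a central transition state. The breaking bond and the forming bond at the acetyl carbon were both expected to be stretched to about the same length, with the breaking one expected to be the longer of the two.

Now to the calculation, beginning with the geometry. The reacting atoms form a ring of four atoms at the saddle point, which carries a single imaginary frequency of 699i cm-1. As to the course of events, along the path the bonds change in one stage. The bond being made to oxygen comes out as C9-O1 measuring 1.55 Å at the transition state, to be set beside C9-O1 measuring 1.34 Å at the product end of the path. The blind forecast of 2.00 Å for C9-O1 at the transition state was 0.45 Å too long. The bond that holds the acetyl group to its old carbon starts as C9-C2 measuring 1.50 Å at the reactant end of the path, and the optimised saddle point has C9-C2 measuring 1.91 Å at the transition state. On that distance, the forecast of 2.10 Å for C9-C2 was 0.19 Å too long. The third bond of the ring appears as C2-C7 measuring 2.06 Å, against C2-C7 measuring 1.54 Å at the product end of the path.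

Lengths are one gauge of how things stand; bond orders are another. A word on definitions: charges are IAO charges and bond orders are Wiberg bond orders in the IAO basis, at B3LYP-D3(BJ)/def2-SVP. Counted that way, C9-O1 has covered 61% of the way to its product bond order at the transition state, and C9-C2 has covered 52% of the way to its product bond order. For the carbon-carbon bond being made, C2-C7 has covered 38% of the way to its product bond order. Over the set, on average the three forming and breaking bonds stand at 50% of their change in bond order. Regarding the position of the saddle point along the way from reactants to product, the blind forecast that the transition state would be central holds: the transition state is central.

Electrons move between the two molecules too: partner A has taken up 0.13 e of charge at the transition state, and partner B has given up 0.13 e of charge at the transition state.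

That leaves the height of the climb. For the convention, energies are given in electronic energy at ωB97M-V/def2-TZVP//B3LYP-D3(BJ)/def2-SVP in the gas phase, unless something else is named, and a barrier is counted from the separated molecules. The calculation finds a barrier of 62.9 kcal/mol in electronic energy above the separated molecules at ωB97M-V/def2-TZVP//B3LYP-D3(BJ)/def2-SVP in the gas phase. The blind forecast of 54.0 kcal/mol for the barrier in electronic energy above the separated molecules at ωB97M-V/def2-TZVP//B3LYP-D3(BJ)/def2-SVP in the gas phase was 8.9 kcal/mol too low.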